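The reaction `CC(=O)[C:5]#[N+:6][O-:7].CS[C:1]#[CH:4]>>CS[c:1]1[o:7][n:6][c:5](C(C)=O)[cH:4]1` has to make two new bonds, C5-C4 and O7-C1. Nothing breaks outright, and every atom of both reactants ends up in the product. C5-N6 is a triple bond in the nitrile oxide, and it drops to a double bond in the ring. C4-C1 is the triple bond of the alkyne, and it too drops to a double bond. N6-O7 is drawn as a single bond on both sides of the arrow; the reactant carries a formal positive charge on N6 and a formal negative charge on O7, and the product carries neither charge. The nitrile oxide offers a chain of three atoms, C5, N6 and O7, with the acetyl group on C5. The alkyne offers two atoms, C1 and C4, with the methylthio group on C1 and a hydrogen on C4. The ends of the chain are C5 and O7, and these are the atoms that take on new partners, while N6 stays between them. The alkyne has two different ends, so two orientations of the partners can be written. The one drawn joins O7 to the sulfur-bearing carbon C1 and C5 to the hydrogen-bearing carbon C4. Reading round the product gives a five-membered ring, an isoxazole, in the sequence O7, N6, C5, C4, C1. The methylthio group stands on C1 next to the ring oxygen, the acetyl group stands on C5 next to the ring nitrogen, and C4 keeps its hydrogen between them. Both substituents come through unchanged as drawn. Both new bonds belong to one step, and at its saddle point the reacting atoms C1, C4, C5, N6 and O7 form a ring of five atoms. What remains is the height of the barrier to this step.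

No structure was relaxed in a solvent: each number there rests on single points at the gas-phase geometries and is set against the gas phase; energies are electronic, at B3LYP-D3(BJ)/def2-SVP, the barrier counted from the complex of the two partners; 0.5 kcal/mol or less counts as about the same. The calculation gives the step a barrier of 8.6 kcal/mol in the gas phase. With the conductor-like model, acetonitrile raises the barrier by 1.4 kcal/mol; toluene raises it by 0.7 kcal/mol. With SMD, acetonitrile raises the barrier by 1.7 kcal/mol; toluene raises it by 0.9 kcal/mol. Which of the two continuum models is used, the conductor-like one or SMD, moves the barrier by no more than 0.5 kcal/mol for either solvent. By charge is meant the IAO charge. The labelled atoms are C1 and C4 of the alkyne and C5, N6 and O7 of the nitrile oxide as drawn; at them C5-C4 and O7-C1 form, and C5-N6 and C4-C1 drop to double bonds. Signs aside, the labelled atoms bear 0.17 e less charge at the transition state than at the reactant end of the path. Take 100 steps computed alike whose labelled atoms bear over 0.10 e less charge, signs aside, at the transition state: acetonitrile in the conductor-like model lowers the barrier in 31 of them, leaves it about the same in 36 and raises it in 33; this step is among the 33 with the higher barrier; in SMD acetonitrile raises this step's barrier.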